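I start with the frontier orbitals of the two molecules in `Clc1ccc([C:4]#[N+:5][S-:1])cc1.c1csc([CH:3]=[CH2:8])n1>>Clc1ccc([C:4]2=[N:5][S:1][CH2:8][C@H:3]2c2nccs2)cc1`. Partner A is `[S-:1][N+:5]#[C:4]c1ccc(Cl)cc1`, which bears S1, C4 and N5, and partner B is `[CH2:8]=[CH:3]c1nccs1`, which bears C3 and C8. Partner A has the HOMO of partner A at -5.8 eV at B3LYP-D3(BJ)/def2-SVP and the LUMO of partner A at -2.1 eV at B3LYP-D3(BJ)/def2-SVP. Partner B has the HOMO of partner B at -6.4 eV at B3LYP-D3(BJ)/def2-SVP and the LUMO of partner B at -1.7 eV at B3LYP-D3(BJ)/def2-SVP. Which pairing of orbitals do I take? The gap from the HOMO of partner A to the LUMO of partner B at B3LYP-D3(BJ)/def2-SVP, 4.2 eV, and the gap from the HOMO of partner B to the LUMO of partner A at B3LYP-D3(BJ)/def2-SVP, 4.3 eV, are about the same. I move on to the structures.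

The step drawn here, read from left to right, is a 1,3-dipolar cycloaddition of a nitrile sulfide to an alkene.

I read off the atoms. C4 bears a para-chlorophenyl ring, and N5 stands between C4 and S1. C3 bears a thiazole ring, and C8 is a methylene end. Two bonds form: C4-C3 and S1-C8. C4-N5 drops to a double bond, and C3-C8 drops to a single bond. The product carries a new five-membered ring. Does all of this happen in one stage? The path has a single stage.

How long are the new bonds at the saddle point? The optimised structure has C4-C3 at 2.30 Å and S1-C8 at 2.56 Å at the transition state. At the product end I find C4-C3 at 1.54 Å at the product end of the path and S1-C8 at 1.85 Å. How far has each come? By bond order is meant the Wiberg bond order in the IAO basis, by charge the IAO charge, at B3LYP-D3(BJ)/def2-SVP. C4-C3 has made 28% of its change in bond order at the transition state, and S1-C8 has made 34% of its change in bond order. I also check the old bonds: the transition state has C4-N5 with a bond order of 2.11 and C3-C8 with a bond order of 1.55. Where does this point lie between the two ends? The saddle point is early.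

Which partner gives electrons? Partner A has given up 0.07 e of charge at the transition state, and partner B has taken up 0.07 e of charge at the transition state.

Now I need energies. Barriers are counted from the complex of the two partners; unless something else is named they are given in electronic energy with zero-point energy, in the gas phase, at ωB97M-V/def2-TZVP//B3LYP-D3(BJ)/def2-SVP. What does it cost to bend each partner into shape? The electronic distortion energy of partner B at B3LYP-D3(BJ)/def2-SVP in the gas phase, 6.4 kcal/mol, is smaller than that of partner A, 16.6 kcal/mol. And the contact between the bent partners? The calculation gives an electronic interaction energy of -22.2 kcal/mol between the two distorted partners at the transition state at B3LYP-D3(BJ)/def2-SVP in the gas phase. How high is the barrier? I arrive at a 13.2 kcal/mol barrier in electronic energy with zero-point energy above the complex of the two partners at ωB97M-V/def2-TZVP//B3LYP-D3(BJ)/def2-SVP in the gas phase. Where does the step end? It ends with a reaction energy of -41.0 kcal/mol in electronic energy with zero-point energy between the minima at the two ends of the path at ωB97M-V/def2-TZVP//B3LYP-D3(BJ)/def2-SVP in the gas phase.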